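I start with the drawing: `CC(C)(C)O/[C:8](=[CH:4]/[C:9](C)=[O:3])[CH3:6]>>CC(C)(C)O[C:8](/[CH:4]=[C:9](/C)[OH:3])=[CH2:6]`.

The forecaster thought the geometry would be well set up for the step. The forecaster reasoned that the C8-C4 double bond would hold the methyl carbon C6 and the carbonyl oxygen O3 on the same side.

The step drawn here, read from left to right, is a [1,5] sigmatropic shift of hydrogen from a methyl group, cis to the carbonyl group, to the oxygen of an enone or enal, giving a dienol.

I read the bonds off the drawing and commit to them. H6 leaves C6 and goes to O3. H6-C6 breaks. H6-O3 forms. C9-O3 drops to a single bond. C4-C9 rises to a double bond. C8-C4 drops to a single bond. C6-C8 rises to a double bond. The tert-butoxy group stays on C8.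

Now the forecaster's energy argument. The forecaster judged the reactant to be strongly stabilized by its carbonyl group conjugated with the enol ether. The forecaster argued that the product would give up the carbonyl double bond for a carbon-carbon double bond and an enol hydroxyl. It reasoned that this trade should cost energy. It concluded that the step should be uphill. The forecaster inferred that the transition state should therefore be late. The breaking bond would be well stretched there. The forming bond should be fairly short already.

Then the height. The forecaster reasoned that a methyl carbon-hydrogen bond would have to break, and mistook it for a strong, unactivated one, though it is allylic and so activated. It thought the hydrogen would have to bend out of the plane to bridge carbon and oxygen. It expected the conjugation and the oxygen acceptor to help only somewhat.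

That is the whole forecast. I turn to the calculation and take one item at a time.

The energy comes first. The level is ωB97M-V/def2-TZVP//B3LYP-D3(BJ)/def2-SVP in the gas phase, the energies are given in electronic energy and a barrier is counted from the reactant at its lowest located minimum, unless something else is named. On the geometries optimised at B3LYP-D3(BJ)/def2-SVP, the saddle point's and those of the minima on both sides, the barrier in electronic energy above the reactant at its lowest located minimum in the gas phase comes to 26.5 kcal/mol at B3LYP-D3(BJ)/def2-SVP, 27.5 kcal/mol at B3LYP-D3(BJ)/def2-TZVP, 28.9 kcal/mol at M06-2X/def2-TZVP, 25.1 kcal/mol at PBE0-D3(BJ)/def2-TZVP and 28.8 kcal/mol at ωB97M-V/def2-TZVP. The blind forecast of 37.0 kcal/mol for the barrier in electronic energy above the reactant at its lowest located minimum at ωB97M-V/def2-TZVP//B3LYP-D3(BJ)/def2-SVP in the gas phase came out 8.2 kcal/mol too high.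

I commit to that and look at the two ends of the step. For them the calculation has a reaction energy of 9.0 kcal/mol in electronic energy between the reactant and the product, each at its lowest located minimum at ωB97M-V/def2-TZVP//B3LYP-D3(BJ)/def2-SVP in the gas phase.

I move to the saddle point itself. The optimised structure has a single imaginary frequency of 1629i cm-1. The path has a single stage. I look at the motion in that mode. Of the stretching of the two forming and breaking bonds in the imaginary mode, H6-O3 makes up 52%.

Now the carbon side. The path opens with H6-C6 measuring 1.10 Å at the reactant end of the path. The saddle point has H6-C6 measuring 1.42 Å at the transition state. The forecast of 1.36 Å for H6-C6 came out 0.06 Å too short, which counts as a hit.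

On to the oxygen side. The path closes with H6-O3 measuring 0.98 Å at the product end of the path. The saddle point has H6-O3 measuring 1.22 Å at the transition state. The forecast of 1.24 Å for H6-O3 came out 0.02 Å too long, which counts as a hit.

I want the charges and the bond orders next. By bond order is meant the Wiberg bond order in the IAO basis, by charge the IAO charge, at B3LYP-D3(BJ)/def2-SVP. The migrating hydrogen has 0.16 e on H6 at the reactant end of the path and 0.27 e on H6 at the transition state. The carbon it leaves has -0.40 e on C6 at the reactant end of the path and -0.49 e on C6 at the transition state. The oxygen it reaches has -0.45 e on O3 at the reactant end of the path and -0.45 e on O3 at the transition state.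

I walk along the chain of heavy atoms. The saddle point has C6-C8 with a bond order of 1.33, C8-C4 with a bond order of 1.27 and C4-C9 with a bond order of 1.41. The carbonyl end has C9-O3 with a bond order of 1.38. The migrating hydrogen has H6-C6 with a bond order of 0.41 and H6-O3 with a bond order of 0.44.

I ask how far each bond to the hydrogen has come. H6-C6 has covered 58% of the way to its product bond order. H6-O3 has covered 54% of the way to its product bond order. The two forming and breaking bonds have made 56% of their change in bond order on average. At the transition state, H6-C6 and H6-O3 are about equally far along. The two bonds give a synchronicity of 0.97 at the transition state.

One item remains, the position of the saddle point on the path. The blind forecast that the transition state would be late does not hold: the saddle point is central.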